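Question: for the step `C/[CH:6]=[CH:1]\N.N=[C:7]=[O:8]>>[H]/N=[C:7]1\[O:8][CH:1](N)[CH:6]1C`, which bonds change between the labelled atoms, and what margin belongs on the barrier of a further step of this kind?

Answer: the alkene `C/[CH:6]=[CH:1]\N` carries an amino group on C1 and a methyl group on C6, and each of these two carbons bears one hydrogen; `N=[C:7]=[O:8]` is isocyanic acid, whose carbon C7 is doubly bonded to O8 on one side and to a nitrogen with one hydrogen on the other. The steps classed with this one are steps that start from two molecules, taken from a public data set and computed anew; they share one pattern of bonds with it: a carbon-carbon bond forms, a carbon-oxygen bond forms, a carbon-carbon double bond becomes a single bond and a carbon-oxygen double bond becomes a single bond. Of a structure only the changing bonds, and which of them have an atom in common, decide on membership; 10 non-hydrogen atoms is the largest member's size.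

Two bonds form in this step. C6, the alkene carbon with the methyl group, binds C7 of the second molecule in the new bond C6-C7. C1, the alkene carbon with the amino group, binds O8 in the new bond C1-O8. C1-C6 drops to a single bond, and C7-O8 drops to a single bond. At the saddle point C1, C6, C7 and O8 make up a ring of four atoms. The product holds a new ring of three carbons and one oxygen: O8 links C1 and C7, C1 bears the amino group and one hydrogen, C6 bears the methyl group and one hydrogen, and C7 bears the imino group outside the ring.

One level throughout, B3LYP-D3(BJ)/def2-SVP, geometries and harmonic frequencies included; 298.15 K, ideal gases at 1 atm each; in this class two molecules meet at the saddle point; each barrier is taken from the separated molecules. Three terms lead from the electronic barrier to the free energy of activation: zero-point energy, thermal enthalpy, and minus the temperature times the entropy, each as a change. In free energy the barrier of this step reads 39.7 kcal/mol, in electronic energy 25.3 kcal/mol: they differ by the correction, +14.4 kcal/mol. The entropy term alone comes to +12.9 kcal/mol: at the saddle point two molecules move as one unit, and free motion has turned into vibration. 181 of this class's steps give a median correction of +13.7 kcal/mol; their middle four fifths span +12.1 kcal/mol to +15.3 kcal/mol; the step told here lies inside that range. With 13.7 kcal/mol added, the electronic barrier met the barrier in free energy within 1.6 kcal/mol in at least four of five counted steps; the same serves for a further step of the class. Applied here the rule yields 39.0 kcal/mol, the calculation 39.7 kcal/mol; that leaves 0.7 kcal/mol, which is inside the margin.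

How often such an estimate holds was counted on some computed cases of the class; for further cases it may hold less often.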